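What do the two molecules in this silyl step look like, and which bonds change between which atoms?

Start with the groups on the reacting atoms in the reaction as drawn, `C[Si:5](C)(C)[N:9](C1CC1)[CH:4]=[O:2]>>C[Si:5](C)(C)[O:2]/[CH:4]=[N:9]/C1CC1`. As drawn, from left to right, this step is a 1,3-shift of a silyl group from nitrogen to oxygen. On the left stands a formamide. Its nitrogen, N9, bears three partners: the silicon Si5 of a trimethylsilyl group, a cyclopropyl group and the carbonyl carbon C4. C4 bears one hydrogen besides N9 and its double bond to O2, and Si5 bears three methyl groups besides N9. On the right stands a silyl imidate, an isomer of the formamide, and neither side has a formal charge. In the imidate, N9 bears the cyclopropyl group and C4 alone, and O2 is the atom between C4 and Si5. One new bond appears on the product side, Si5-O2, and one is gone, Si5-N9. The drawing also differs along the chain of N9, C4 and O2: N9-C4 rises to a double bond, and C4-O2 drops to a single bond.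

Each reaction energy is taken between the reactant and the product, each at its lowest located minimum; the two levels differ in how the energy is computed, not in the structures: the geometries are those of B3LYP-D3(BJ)/def2-SVP; all energies are electronic energies in the gas phase. At B3LYP-D3(BJ)/def2-SVP this step's reaction energy is 2.5 kcal/mol; at ωB97M-V/def2-TZVP it is 1.0 kcal/mol: the reaction energy shifts by -1.5 kcal/mol. Over 198 counted steps of this class, shifts run from -2.9 kcal/mol to -1.3 kcal/mol in eight cases of ten, with a median of -1.7 kcal/mol; this step is among those counted and lies inside that span. As to a further step of the class, the class's rule gives that step's reaction energy at ωB97M-V/def2-TZVP as the one at B3LYP-D3(BJ)/def2-SVP less 1.7 kcal/mol, usually to within 1.2 kcal/mol, as far as that span reaches from the median; that margin is on the change of level alone. For this step the rule yields 2.5 kcal/mol less 1.7 kcal/mol, that is 0.8 kcal/mol; at ωB97M-V/def2-TZVP the calculation gives 1.0 kcal/mol; the difference, 0.2 kcal/mol, is inside the margin.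

How often such an estimate holds was counted on some computed cases of the class; for further cases it may hold less often.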